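`[CH:8]#[N+:7][NH-:4].C[C:2]#[C:9]c1ccc(Br)cc1`

Let us begin at the board with the ring in which the bonds change: at the saddle point the reacting atoms form a ring of five, and we write them in turn as C8, N7, N4, C2 and C9. Here is the reaction as drawn: `[CH:8]#[N+:7][NH-:4].C[C:2]#[C:9]c1ccc(Br)cc1>>C[c:2]1[nH:4][n:7][cH:8][c:9]1-c1ccc(Br)cc1`. As drawn, from left to right, this step is a 1,3-dipolar cycloaddition of a nitrile imine to an alkyne.

We read the left side atom by atom. C8 carries one hydrogen and a triple bond to N7. N7 bears the formal positive charge, and N4, with its own hydrogen, bears the formal negative charge. In the other partner, a triple bond joins C2, which carries the methyl group, to C9, which carries the bromine-bearing benzene ring. Two bonds form, C8-C9 and N4-C2, and on the right we see a five-membered ring with the methyl group on C2 and the benzene ring on C9.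

We found the saddle point and the minima on both sides by optimisation at B3LYP-D3(BJ)/def2-SVP. Now we have two questions for the board. How high is the barrier to this saddle point, and how much energy does the whole step release? And when we keep these structures and take single points at other levels, what does each level give?

What follows is electronic energy at B3LYP-D3(BJ)/def2-SVP in the gas phase, with each barrier counted from the complex of the two partners, wherever nothing else is named. On the structures' own level, the calculation gives a 14.6 kcal/mol barrier at B3LYP-D3(BJ)/def2-SVP in the gas phase, in electronic energy, above the complex of the two partners. For the whole step we write down a reaction energy of -100.5 kcal/mol at B3LYP-D3(BJ)/def2-SVP in the gas phase, in electronic energy, between the minima at the two ends of the path.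

Let us take the next name on our list, ωB97M-V/def2-TZVP, as a single point on those structures. The saddle point now stands at a 15.3 kcal/mol barrier at ωB97M-V/def2-TZVP//B3LYP-D3(BJ)/def2-SVP in the gas phase, in electronic energy, above the complex of the two partners. For the two ends of the path we note a reaction energy of -104.6 kcal/mol at ωB97M-V/def2-TZVP//B3LYP-D3(BJ)/def2-SVP in the gas phase, in electronic energy, between the minima at the two ends of the path. We set this beside the opening barrier on the board. Going from B3LYP-D3(BJ)/def2-SVP to ωB97M-V/def2-TZVP//B3LYP-D3(BJ)/def2-SVP, in electronic energy in the gas phase, moves the barrier, counted from the complex of the two partners, by 0.7 kcal/mol: the two values count as about the same.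

Then we turn to ωB97X-D/def2-TZVP, again as a single point on the same structures. Here the calculation has a 17.5 kcal/mol barrier at ωB97X-D/def2-TZVP//B3LYP-D3(BJ)/def2-SVP in the gas phase, in electronic energy, above the complex of the two partners. The whole step comes out as a reaction energy of -103.8 kcal/mol at ωB97X-D/def2-TZVP//B3LYP-D3(BJ)/def2-SVP in the gas phase, in electronic energy, between the minima at the two ends of the path. Once more we go back to the opening barrier. Going from B3LYP-D3(BJ)/def2-SVP to ωB97X-D/def2-TZVP//B3LYP-D3(BJ)/def2-SVP, in electronic energy in the gas phase, raises the barrier, counted from the complex of the two partners, by 2.9 kcal/mol.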